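Which groups sit on and beside the reacting atoms in `C[C:5]1=[CH:8][C@H:4](c2ccccc2)[N:9]=[N:3][CH2:1]1>>C[C:5](/[CH:8]=[CH:4]\c1ccccc1)=[CH2:1].[N:9]#[N:3]`? The step drawn here, read from left to right, is a retro-Diels-Alder loss of dinitrogen from a 3,6-dihydropyridazine to a diene.

C4 carries a phenyl group and a hydrogen, and it is the stereocentre of the reactant. C1 is a methylene carbon. C4 is bonded to N9 and C1 to N3, and neither nitrogen carries a hydrogen. Beside these atoms stand the two alkene carbons of the reactant: C8 with one hydrogen, and C5 with a methyl group.

Which bonds break? There are two, C4-N9 and C1-N3. N3 and N9 leave as dinitrogen, and the N3-N9 bond, drawn double in the reactant, is drawn triple in that molecule.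

What becomes of the four carbons left behind? C8-C5 drops to a single bond, while C4-C8 and C5-C1 each rise to a double bond. In the diene, C1 is a methylene end, C4 no longer is a stereocentre, and the C4-C8 double bond is drawn with the phenyl group and C5 on the same side.

A solvent model enters by single points alone, on the geometries optimised in the gas phase; one level serves throughout, B3LYP-D3(BJ)/def2-SVP, and the energies are electronic; a barrier is counted from the reactant at its lowest located minimum. The barrier of this step is 10.3 kcal/mol in the gas phase, 11.6 kcal/mol in a conductor-like polarizable continuum model of toluene; that makes a shift of +1.3 kcal/mol. In the class as counted, 345 steps, the shifts centre on a median of +1.0 kcal/mol, with eight of ten inside +0.5 kcal/mol to +1.2 kcal/mol; this step belongs to those counted and lies above that span. Turning to a further step of this class, the class's rule gives that step's barrier in the conductor-like model of toluene as the one in the gas phase plus 1.0 kcal/mol, plus or minus 0.5 kcal/mol (so far does the span reach from its median); the margin tells how well the one medium's barrier can stand in for the other's, nothing on the continuum model's accuracy. Worked through for this step, 10.3 kcal/mol plus 1.0 kcal/mol equals 11.3 kcal/mol, and the calculation in the conductor-like model of toluene has 11.6 kcal/mol; the gap, 0.3 kcal/mol, lies inside the margin; the barrier in the gas phase, left as it is, lies 1.3 kcal/mol from the value computed in the conductor-like model of toluene; a step past the span's end nearer the median may still be inside the margin, which goes by the longer side.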